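The bonds of this step change inside the six-membered ring of the sultine, in the reaction `N#Cc1ccc([C@H:5]2[CH:9]=[CH:3][CH2:1][S@@:6](=O)[O:4]2)cc1>>N#Cc1ccc(/[CH:5]=[CH:9]/[CH:3]=[CH2:1])cc1.O=[S:6]=[O:4]`. The step drawn here, read from left to right, is a retro-hetero-Diels-Alder loss of sulfur dioxide from a sultine to a diene. The ring of the reactant runs from C5 through C9, C3, C1 and S6 to O4 and back to C5. C5 is a stereocentre that carries one hydrogen and a para-cyanophenyl group, and it is bonded to the ring oxygen O4 and to C9. C9 and C3 are the two alkene carbons of the ring, each with one hydrogen. C1 is a methylene carbon between C3 and sulfur. S6 is also a stereocentre: it bears O4 in the ring and, outside the ring, an oxygen joined to it by a double bond. Two bonds break in the step, C1-S6 and C5-O4, and the ring opens at both of them. C3-C9 drops to a single bond. C1-C3 rises to a double bond, as does C9-C5, and O4-S6 also rises to a double bond. The organic product is an open-chain diene with a methylene end at C1 and the aryl group at C5, on a double bond drawn as E; S6 now bears its two oxygens, both by double bonds, in sulfur dioxide. The two barriers told here count from the reactant at its lowest located minimum; in this class one molecule passes through the saddle point; all at B3LYP-D3(BJ)/def2-SVP in the gas phase, the geometries and harmonic frequencies too. To the electronic barrier is added the change in zero-point energy, the energy that a molecule's vibrations keep even at absolute zero. This step's barrier: 17.0 kcal/mol in electronic energy, 15.3 kcal/mol with zero-point energy; the correction is -1.7 kcal/mol. 324 steps counted for the class: a median correction of -1.7 kcal/mol, four in five between -1.9 kcal/mol and -1.5 kcal/mol; this step's correction lies inside that range. To estimate a further step of this class, take 1.7 kcal/mol off its electronic barrier and expect to be within 0.2 kcal/mol, as for at least four in five counted steps. Applied here the rule yields 15.3 kcal/mol, the calculation 15.3 kcal/mol; that leaves 0.0 kcal/mol, which is inside the margin.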